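On seeing the structures, the forecaster thought of two partners joining at both ends in one event. What is drawn is this: `CC(C)(C)[C:1]#[N+:4][N-:9]C.Cl[C:3]#[CH:5]>>CC(C)(C)[c:1]1[n:4][n:9](C)[c:3](Cl)[cH:5]1`. To name the molecules, partner A is `C[N-:9][N+:4]#[C:1]C(C)(C)C`, which bears C1, N4 and N9, and partner B is `[CH:5]#[C:3]Cl`, which bears C3 and C5. In partner A the tert-butyl group stands on C1 and a methyl group on N9, with N4 between these two atoms. In partner B the chlorine stands on C3, and C5 carries the only hydrogen. C1-C5 forms and N9-C3 forms, so a ring of five atoms closes, and it holds two nitrogen atoms side by side.

The forecaster reasoned that the ring product would be a very stable one, and it reasoned that the step should therefore release a great deal of free energy. From this the forecaster concluded that the transition state should lie near the reactant side, with both new bonds expected to be still long. The forecaster argued that the two bonds would not come on evenly. It thought of C1 as the more nucleophilic end of partner A, and it thought of C5 as the more open and more electrophilic end of partner B. The carbon-carbon contact was therefore expected to be the tighter of the two at the saddle point. The contact between the methylated nitrogen and the chlorine-bearing carbon was expected to be electronically weaker and more encumbered, so the forecaster guessed a greater distance for it. On the barrier, the forecaster judged partner A to be a reactive species, and it assumed that the chlorine would help the orbital matching between the partners. Against this the forecaster expected a cost from the tert-butyl and methyl groups, and it expected an entropic penalty on top of the electronic barrier. The forecaster concluded that the activation free energy should come out at a middling height.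

The geometry of the saddle point comes before any energy. There the reacting atoms form a ring of five atoms, and the optimised structure has C1-C5 measuring 2.44 Å at the transition state. For this carbon-carbon distance, the forecast of 2.22 Å for C1-C5 came out 0.22 Å too short. The other new contact appears with N9-C3 measuring 2.42 Å. The forecast of 2.45 Å for N9-C3 came out 0.03 Å too long, which counts as a hit. For scale, the finished ring has C1-C5 measuring 1.42 Å at the product end of the path and N9-C3 measuring 1.36 Å.

How far have the bonds come at this point? A convention is needed for that: by bond order is meant the Wiberg bond order in the IAO basis, by charge the IAO charge, at B3LYP-D3(BJ)/def2-SVP. On this measure the bond order of C1-C5 at the transition state, 0.19, and that of N9-C3, 0.17, are about the same. Within partner A the calculation finds a bond order of 2.12 for C1-N4 at the transition state and a bond order of 1.46 for N4-N9, and within partner B a bond order of 2.62 for C5-C3. Expressed as progress, the two forming bonds have made 14% of their change in bond order on average. The computed path adds that the path has a single stage and that along the path C1-C5 and N9-C3 change together. As to where the saddle point lies along the path, the blind forecast that the transition state would be early holds: the transition state is early.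

The energies remain, and their convention is stated once: the level is ωB97X-D/def2-TZVP//B3LYP-D3(BJ)/def2-SVP in the gas phase and the energies are given in free energy (harmonic, 1 atm), unless something else is named; a barrier is counted from the complex of the two partners. The product end lies at a reaction energy in free energy (harmonic, 1 atm) between the minima at the two ends of the path at ωB97X-D/def2-TZVP//B3LYP-D3(BJ)/def2-SVP in the gas phase that comes to -104.6 kcal/mol. Several functionals and basis sets were applied to the same geometries, and on the geometries optimised at B3LYP-D3(BJ)/def2-SVP, the saddle point's and those of the minima on both sides, the barrier in free energy (harmonic, 1 atm) above the complex of the two partners in the gas phase comes to 11.1 kcal/mol at B3LYP-D3(BJ)/def2-SVP, 12.4 kcal/mol at B3LYP/6-31G(d), 12.3 kcal/mol at M06-2X/6-31G(d), 13.0 kcal/mol at ωB97X-D/def2-SVP and 14.6 kcal/mol at ωB97X-D/def2-TZVP. Regarding the height of that climb, the blind forecast of 23.0 kcal/mol for the barrier in free energy (harmonic, 1 atm) above the complex of the two partners at ωB97X-D/def2-TZVP//B3LYP-D3(BJ)/def2-SVP in the gas phase came out 8.4 kcal/mol too high.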